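I start with the left side of `CCOc1cccc[n:3]1.[CH2:6]1[O:7][O:4]1>>CCOc1cccc[n+:3]1[O-:7].[CH2:6]=[O:4]`. N3 is the ring nitrogen of a pyridine, and the ring carbon next to it carries an ethoxy group. The other partner is a three-membered ring of one carbon and two oxygens. O7 is bonded to both O4 and C6. C6 carries two hydrogens.

Now I commit to the change as drawn. N3-O7 forms. O7-O4 breaks. O7-C6 breaks. Two bonds break and one forms, all at O7. O4-C6 rises to a double bond, and that leaves formaldehyde on the right side.

The step drawn here, read from left to right, is an oxidation of a pyridine at nitrogen to its N-oxide by a dioxirane.

How high should the climb be? The forecaster pictured the lone pair on N3 attacking O7. The forecaster reasoned that the ethoxy group would withdraw electron density and make N3 a weaker nucleophile. It reasoned that this would add to the barrier. The forecaster expected the parent dioxirane to be a very aggressive oxygen donor. The forecaster concluded that these two effects would balance out in a barrier counted from the encounter complex.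

What about the whole step? The forecaster reasoned that losing the weak oxygen-oxygen bond would release energy. It thought the strong carbonyl of formaldehyde would help as well. The forecaster assumed that the dative nitrogen-oxygen bond would be a weak one. It expected the ethoxy group to slightly destabilise the positively charged ring. The forecaster concluded that the step would run downhill.

Now I need numbers from the calculation. Unless something else is named, an energy here is an electronic energy at ωB97M-V/def2-TZVP on geometries from B3LYP-D3(BJ)/def2-SVP in the gas phase and a barrier is counted from the complex of the two partners.

The calculation finds a 27.5 kcal/mol barrier in electronic energy above the complex of the two partners at ωB97M-V/def2-TZVP//B3LYP-D3(BJ)/def2-SVP in the gas phase. For the height of the climb, the blind forecast of 14.0 kcal/mol for the barrier in electronic energy above the complex of the two partners at ωB97M-V/def2-TZVP//B3LYP-D3(BJ)/def2-SVP in the gas phase lies 13.5 kcal/mol under the calculated value.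

Is that one number all there is? I keep the saddle point and change the level. One set of structures, the saddle point and the minima on both sides as optimised at B3LYP-D3(BJ)/def2-SVP, gives a barrier in electronic energy above the complex of the two partners in the gas phase of 16.7 kcal/mol at B3LYP-D3(BJ)/def2-SVP, 20.9 kcal/mol at PBE0-D3(BJ)/def2-TZVP, 26.0 kcal/mol at ωB97X-D/def2-TZVP and 27.5 kcal/mol at ωB97M-V/def2-TZVP.

I hold two of these against the level that made the geometries. From B3LYP-D3(BJ)/def2-SVP to PBE0-D3(BJ)/def2-TZVP//B3LYP-D3(BJ)/def2-SVP the barrier, counted from the complex of the two partners, rises by 4.2 kcal/mol; both barriers are in electronic energy in the gas phase. From B3LYP-D3(BJ)/def2-SVP to ωB97X-D/def2-TZVP//B3LYP-D3(BJ)/def2-SVP the barrier, counted from the complex of the two partners, rises by 9.3 kcal/mol; both barriers are in electronic energy in the gas phase.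

Now I turn to where the step leads. The path ends with a reaction energy of -20.7 kcal/mol in electronic energy between the minima at the two ends of the path at ωB97M-V/def2-TZVP//B3LYP-D3(BJ)/def2-SVP in the gas phase. The same path also has a reaction energy of -28.1 kcal/mol in electronic energy between the minima at the two ends of the path at B3LYP-D3(BJ)/def2-SVP in the gas phase. The blind forecast of -37.0 kcal/mol for the reaction energy in electronic energy between the minima at the two ends of the path at ωB97M-V/def2-TZVP//B3LYP-D3(BJ)/def2-SVP in the gas phase lies 16.3 kcal/mol under the calculated value.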